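Take the ring of atoms in which the bonds change, and read it off the reaction as drawn: `Br[C:8]([CH:5]=[CH2:6])=[CH2:4].c1coc([CH:1]=[S:7])n1>>Br[C:8]1=[CH:5][CH2:6][C@H:1](c2ncco2)[S:7][CH2:4]1`. As drawn, from left to right, this step is a hetero-Diels-Alder reaction of a diene with a thiocarbonyl compound.

Go round that ring with me: C1, S7, C4, C8, C5, C6, and back to C1. What closes it? Two new bonds, C6-C1 and C4-S7. C6-C1 forms between a methylene end of the diene and the thiocarbonyl carbon. C4-S7 forms between the other methylene end and the sulfur. And the old bonds? C1-S7 drops to a single bond. C6-C5 drops to a single bond, C8-C4 drops to a single bond, and C5-C8 rises to a double bond. The bromine stays on C8, and the oxazole ring stays on C1.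

The calculation locates an endo saddle point, with the reacting atoms in a ring of six atoms. The saddle point and the minima on both sides were optimised at B3LYP-D3(BJ)/def2-SVP, and every other level here is a single point on those structures. So what do you want to ask? How high is the barrier at the level of the optimisation? What do three single points give for this saddle point? And how large is each shift?

What follows is electronic energy at B3LYP-D3(BJ)/def2-SVP in the gas phase, with each barrier counted from the separated molecules, wherever nothing else is named. Start there: the step has a 2.5 kcal/mol barrier in electronic energy above the separated molecules at B3LYP-D3(BJ)/def2-SVP in the gas phase. Your first single point brings a 12.9 kcal/mol barrier in electronic energy above the separated molecules at B3LYP/6-31G(d)//B3LYP-D3(BJ)/def2-SVP in the gas phase. The second brings a 7.2 kcal/mol barrier in electronic energy above the separated molecules at M06-2X/def2-TZVP//B3LYP-D3(BJ)/def2-SVP in the gas phase. The third brings a 2.8 kcal/mol barrier in electronic energy above the separated molecules at PBE0-D3(BJ)/def2-TZVP//B3LYP-D3(BJ)/def2-SVP in the gas phase.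

Now what about the two ends of the step? The optimisation level gives a -40.9 kcal/mol reaction energy in electronic energy between the separate, relaxed molecules of the two sides at B3LYP-D3(BJ)/def2-SVP in the gas phase. The first single point brings a -31.0 kcal/mol reaction energy in electronic energy between the separate, relaxed molecules of the two sides at B3LYP/6-31G(d)//B3LYP-D3(BJ)/def2-SVP in the gas phase. The second brings a -42.1 kcal/mol reaction energy in electronic energy between the separate, relaxed molecules of the two sides at M06-2X/def2-TZVP//B3LYP-D3(BJ)/def2-SVP in the gas phase. The third brings a -46.3 kcal/mol reaction energy in electronic energy between the separate, relaxed molecules of the two sides at PBE0-D3(BJ)/def2-TZVP//B3LYP-D3(BJ)/def2-SVP in the gas phase.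

Back to the barrier, then, and you take the single points in the same order. For the first, in electronic energy in the gas phase, the change from B3LYP-D3(BJ)/def2-SVP to B3LYP/6-31G(d)//B3LYP-D3(BJ)/def2-SVP raises the barrier, counted from the separated molecules, by 10.4 kcal/mol. For the second, in electronic energy in the gas phase, the change from B3LYP-D3(BJ)/def2-SVP to M06-2X/def2-TZVP//B3LYP-D3(BJ)/def2-SVP raises the barrier, counted from the separated molecules, by 4.7 kcal/mol. For the third, in electronic energy in the gas phase, the change from B3LYP-D3(BJ)/def2-SVP to PBE0-D3(BJ)/def2-TZVP//B3LYP-D3(BJ)/def2-SVP moves the barrier, counted from the separated molecules, by 0.3 kcal/mol: the two values count as about the same.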